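`CS(=O)(=O)[N:9]=[N+:7]=[N-:5].COC[CH:1]=[C:8](C)C`

Two methyl groups sit on C8 of the alkene, a methoxymethyl group and one hydrogen sit on C1, and a methanesulfonyl group sits on N9 of the azide, in the reaction as drawn: `CS(=O)(=O)[N:9]=[N+:7]=[N-:5].COC[CH:1]=[C:8](C)C>>COC[C@@H:1]1[N:5]=[N:7][N:9](S(C)(=O)=O)[C:8]1(C)C`. The step drawn here, read from left to right, is a 1,3-dipolar cycloaddition of an azide to an alkene.

The azide, `CS(=O)(=O)[N:9]=[N+:7]=[N-:5]`, is a chain of three nitrogens attached to sulfur through N9. The sulfur also holds two oxygens and a methyl group. N7 is the middle atom of the chain and carries the formal plus charge, and N5 is the free end and carries the formal minus charge. The alkene, `COC[CH:1]=[C:8](C)C`, is a small methyl ether with its double bond between C1 and C8. The ether oxygen stands one methylene away from C1.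

Two bonds form. N9-C8 forms between the sulfonyl-bearing nitrogen and the carbon with the two methyl groups. N5-C1 forms between the free end of the azide and the carbon with the methoxymethyl group. C8-C1 drops to a single bond, and N9-N7 drops to a single bond. N5 and N7 are joined by a double bond in the azide as drawn and in the product as drawn. At the saddle point the reacting atoms form a ring of five atoms.

The product, `COC[C@@H:1]1[N:5]=[N:7][N:9](S(C)(=O)=O)[C:8]1(C)C`, has a new ring of three nitrogens and two carbons, and its formal charges are gone. C1 now bears N5 and is drawn with a defined configuration, and C8 now bears N9.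

On geometries from B3LYP-D3(BJ)/def2-SVP throughout: electronic energies in the gas phase, with barriers from the separated molecules. From M06-2X/def2-TZVP to ωB97M-V/def2-TZVP this step's barrier goes from 20.1 kcal/mol to 17.0 kcal/mol: by -3.1 kcal/mol. For that change the class's median is -2.4 kcal/mol over 443 steps computed alike; eight of ten lie between -2.7 kcal/mol and -1.9 kcal/mol; this step lies under the lower end of that span. The barrier at M06-2X/def2-TZVP with the class's median added came within 0.5 kcal/mol of the barrier at ωB97M-V/def2-TZVP in eight of ten or more of these steps: allow for as much on a next step of the class. For this step the sum is 17.7 kcal/mol and the barrier at ωB97M-V/def2-TZVP 17.0 kcal/mol: 0.7 kcal/mol apart, outside the allowance.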